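Take a look at the two molecules on the board, `O=[C:4]1[CH2:8][C@:5](c2ccc(Br)cc2)(C(F)(F)F)[O:7]1` and `CC(=O)OC[C@:5]1(C(F)(F)F)[CH2:8][C:4](=O)[O:7]1`. Each holds a four-membered ring. In that ring C4 is the carbonyl carbon, C8 is the methylene between C4 and C5, and O7 links C4 to C5. C5 carries a trifluoromethyl group in both molecules. What differs? One group, and it stands on C5, an atom that loses a bond: a 4-bromophenyl ring in the first molecule, an acetoxymethyl arm in the second.

For the 4-bromophenyl member the step is `O=[C:4]1[CH2:8][C@:5](c2ccc(Br)cc2)(C(F)(F)F)[O:7]1>>O=[C:4]=[CH2:8].FC(F)(F)[C:5](c1ccc(Br)cc1)=[O:7]`. C8-C5 breaks and O7-C4 breaks. C5-O7 rises to a double bond, and C8-C4 rises to a double bond. Ketene leaves in each case, and a trifluoromethyl ketone stays behind.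

What would you expect from these structures? The forecaster expected C5 to take on positive character as the ring opens. The forecaster reasoned that the 4-bromophenyl ring would stabilise that charge and conjugate with the forming carbonyl. The forecaster thought that the oxygen of the acetoxymethyl arm would draw density away from C5 and offer no such conjugation. The forecaster concluded that the 4-bromophenyl member would have the lower barrier and named a size for the gap.

The level is ωB97M-V/def2-TZVP//B3LYP-D3(BJ)/def2-SVP in the gas phase and the energies are given in electronic energy, unless something else is named; a barrier is counted from the reactant at its lowest located minimum. The blind forecast that the 4-bromophenyl member would have the lower barrier does not hold: the barrier in electronic energy above the reactant at its lowest located minimum at ωB97M-V/def2-TZVP//B3LYP-D3(BJ)/def2-SVP in the gas phase for the 4-bromophenyl member, 58.8 kcal/mol, is higher than that for the acetoxymethyl member, 54.3 kcal/mol. As to the size of the gap, the blind forecast of 4.0 kcal/mol for the gap by which the 4-bromophenyl member would lie below the other, both barriers taken in electronic energy above the reactant at its lowest located minimum at ωB97M-V/def2-TZVP//B3LYP-D3(BJ)/def2-SVP in the gas phase, came out 8.5 kcal/mol too large. Where does that leave the pair? The barrier in electronic energy above the reactant at its lowest located minimum at ωB97M-V/def2-TZVP//B3LYP-D3(BJ)/def2-SVP in the gas phase of the 4-bromophenyl member lies 4.5 kcal/mol above that of the acetoxymethyl member. For the geometries' own level, the barrier in electronic energy above the reactant at its lowest located minimum at B3LYP-D3(BJ)/def2-SVP in the gas phase for the 4-bromophenyl member, 52.6 kcal/mol, is lower than that for the acetoxymethyl member, 54.5 kcal/mol.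

Now open up each transition state. The charges are IAO charges and the bond orders are of Wiberg's kind, in the IAO basis, at B3LYP-D3(BJ)/def2-SVP. The group sits on C5. The bond to ask about next is C8-C5. How far has it come? The share of its change in bond order that C8-C5 has made at the transition state of the 4-bromophenyl member, 66%, is larger than that at the transition state of the acetoxymethyl member, 43%. And what about O7-C4, across the ring? The share of its change in bond order that O7-C4 has made at the transition state of the acetoxymethyl member, 83%, is larger than that at the transition state of the 4-bromophenyl member, 58%. Look inside the acetoxymethyl member: at the transition state of the acetoxymethyl member, O7-C4 is further along than C8-C5. Where on the path do these saddle points stand? The transition state is late in both members. And where does the step end? The reaction energy in electronic energy between the separate, relaxed molecules of the two sides at ωB97M-V/def2-TZVP//B3LYP-D3(BJ)/def2-SVP in the gas phase for the 4-bromophenyl member, 31.8 kcal/mol, is lower than that for the acetoxymethyl member, 36.0 kcal/mol.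

Turn now to the atoms, and start with C5, which carries the group: the charge on C5 at the transition state of the acetoxymethyl member, 0.28 e, and that at the transition state of the 4-bromophenyl member, 0.29 e, are about the same. At the two carbons that leave as ketene, the charge on C8 at the transition state of the acetoxymethyl member, -0.41 e, is more positive than that at the transition state of the 4-bromophenyl member, -0.44 e, and the charge on C4 at the transition state of the acetoxymethyl member, 0.57 e, is more positive than that at the transition state of the 4-bromophenyl member, 0.48 e. That leaves O7, the atom that stays on C5. The charge on O7 at the transition state of the acetoxymethyl member, -0.60 e, is more negative than that at the transition state of the 4-bromophenyl member, -0.43 e.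

Does the charge on O7 go along with the barrier in this pair?

In this pair the lower barrier in electronic energy above the reactant at its lowest located minimum at ωB97M-V/def2-TZVP//B3LYP-D3(BJ)/def2-SVP in the gas phase goes with the more negative charge on O7 at the transition state.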